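What sits on the reacting atoms of `C[CH:7]=[N+:6]=[N-:4].C1C[CH:5]=[C:9](C2OCCO2)C1>>C[C@@H:7]1[N:6]=[N:4][C@:9]2(C3OCCO3)CCC[C@H:5]12`? C7 carries a methyl group and one hydrogen. N6 links C7 to N4. C5 carries one hydrogen. C9 carries an acetal carbon, which belongs to a five-membered ring with two oxygens. C5-C9 is the double bond of a five-membered carbon ring.

What must change? C7-C5 and N4-C9 form, so a new five-membered ring closes through C7, N6, N4, C9 and C5. C5-C9 and C7-N6 each drop to a single bond. The step drawn here, read from left to right, is a 1,3-dipolar cycloaddition of a diazo compound to an alkene.

What could be said before any energy exists? The forecaster judged the alkene to be essentially unactivated. It expected a barrier above that of an unsubstituted terminal alkene because C9 would become a quaternary centre. It expected a strongly downhill step because two sigma bonds would replace two pi bonds. The forecaster reasoned that the product would keep a nitrogen-nitrogen double bond. It also thought that the quaternary centre would trim some of the gain.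

How high is the barrier, then? A height needs its terms fixed first: here the level is ωB97M-V/def2-TZVP//B3LYP-D3(BJ)/def2-SVP in the gas phase, energies are told in electronic energy and a barrier is measured from the separated molecules, save where something else is named. The calculation gives a 12.3 kcal/mol barrier in electronic energy above the separated molecules at ωB97M-V/def2-TZVP//B3LYP-D3(BJ)/def2-SVP in the gas phase. The blind forecast of 16.0 kcal/mol for the barrier in electronic energy above the separated molecules at ωB97M-V/def2-TZVP//B3LYP-D3(BJ)/def2-SVP in the gas phase was 3.7 kcal/mol too high.

But is a bare electronic energy the quantity to trust? Counting zero-point energy yields a 13.8 kcal/mol barrier in electronic energy with zero-point energy above the separated molecules at ωB97M-V/def2-TZVP//B3LYP-D3(BJ)/def2-SVP in the gas phase. Enthalpy comes to a 13.0 kcal/mol barrier in enthalpy above the separated molecules at ωB97M-V/def2-TZVP//B3LYP-D3(BJ)/def2-SVP in the gas phase. The free energy of activation is the free energy difference between the saddle point and the starting state, and it is the quantity that enters a rate. The harmonic treatment yields a 27.3 kcal/mol barrier in free energy (harmonic, 1 atm) above the separated molecules at ωB97M-V/def2-TZVP//B3LYP-D3(BJ)/def2-SVP in the gas phase. Does the handling of the low modes matter? Grimme's treatment yields a 27.5 kcal/mol barrier in free energy (low modes after Grimme, 1 atm) above the separated molecules at ωB97M-V/def2-TZVP//B3LYP-D3(BJ)/def2-SVP in the gas phase. And the standard state? The harmonic treatment now stands at a 25.5 kcal/mol barrier in free energy (harmonic, 1 M) above the separated molecules at ωB97M-V/def2-TZVP//B3LYP-D3(BJ)/def2-SVP in the gas phase. Grimme's treatment stands at a 25.6 kcal/mol barrier in free energy (low modes after Grimme, 1 M) above the separated molecules at ωB97M-V/def2-TZVP//B3LYP-D3(BJ)/def2-SVP in the gas phase.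

So far every count began at the separated molecules. The other zero is the complex that the two partners form, and there the calculation reports a 16.7 kcal/mol barrier in electronic energy above the complex of the two partners at ωB97M-V/def2-TZVP//B3LYP-D3(BJ)/def2-SVP in the gas phase. The same zero carries a 22.9 kcal/mol barrier in free energy (harmonic, 1 M) above the complex of the two partners at ωB97M-V/def2-TZVP//B3LYP-D3(BJ)/def2-SVP in the gas phase. How far apart do the two zeros lie? Counted from the complex of the two partners the barrier in electronic energy at B3LYP-D3(BJ)/def2-SVP in the gas phase is 6.4 kcal/mol higher than counted from the separated molecules. One caution: in a basis of this size each partner borrows the other's basis functions once the two are close, which lowers the complex and the transition state by a few kcal/mol against the separated molecules (basis-set superposition).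

Where does the step lead? The calculation finds a -45.5 kcal/mol reaction energy in electronic energy between the separate, relaxed molecules of the two sides at ωB97M-V/def2-TZVP//B3LYP-D3(BJ)/def2-SVP in the gas phase. The blind forecast of -33.0 kcal/mol for the reaction energy in electronic energy between the separate, relaxed molecules of the two sides at ωB97M-V/def2-TZVP//B3LYP-D3(BJ)/def2-SVP in the gas phase was 12.5 kcal/mol too high. The path has a -41.1 kcal/mol reaction energy in electronic energy between the minima at the two ends of the path at ωB97M-V/def2-TZVP//B3LYP-D3(BJ)/def2-SVP in the gas phase. The geometry level has a -33.2 kcal/mol reaction energy in electronic energy between the minima at the two ends of the path at B3LYP-D3(BJ)/def2-SVP in the gas phase.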